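`C/[CH:3]=[CH:6]/[CH:9]=[CH2:7].Clc1ccccc1[CH:2]=[O:5]`

What does one methyl group on the diene change when it closes a ring with the aldehyde?

Let us begin with that one change. It sits on C3: in the hydrogen member C3 is a plain methylene end, and in the methyl member C3 carries a methyl group and a hydrogen. Here is the methyl reaction as drawn: `C/[CH:3]=[CH:6]/[CH:9]=[CH2:7].Clc1ccccc1[CH:2]=[O:5]>>C[C@H:3]1[CH:6]=[CH:9][CH2:7][O:5][C@@H:2]1c1ccccc1Cl`. And here is the hydrogen reaction: `[CH2:3]=[CH:6][CH:9]=[CH2:7].Clc1ccccc1[CH:2]=[O:5]>>Clc1ccccc1[C@H:2]1[CH2:3][CH:6]=[CH:9][CH2:7][O:5]1`. The aldehyde `O=Cc1ccccc1Cl` is the partner in both.

Now read the labels. C3 joins the carbonyl carbon C2, and C7, at the other end of the diene, joins the carbonyl oxygen O5. Two bonds form, and a six-membered ring closes through C3, C6, C9, C7, O5 and C2. In the drawn product, C3-C6, C9-C7 and C2-O5 have each dropped to a single bond, and C6-C9 has risen to a double bond. The methyl group therefore stands directly on an atom that gains a bond.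

That leaves three questions. What does the group do to the barrier, what does it do to the two forming bonds, and where does each reaction end?

Start with the barrier. For the energies here, the level is ωB97M-V/def2-TZVP//B3LYP-D3(BJ)/def2-SVP in the gas phase, the energies are given in electronic energy and a barrier is counted from the separated molecules, unless something else is named. Across the pair, from the hydrogen member to the methyl member the barrier in electronic energy above the separated molecules at ωB97M-V/def2-TZVP//B3LYP-D3(BJ)/def2-SVP in the gas phase goes up by 1.4 kcal/mol, from 25.3 kcal/mol to 26.7 kcal/mol.

Next, look at the transition states. Each member has an exo transition state, with a ring of six reacting atoms. The methyl group stands on C3. The bond to ask about then is C3-C2, with C7-O5 beside it. To follow these bonds, note that by bond order is meant the Wiberg bond order in the IAO basis, at B3LYP-D3(BJ)/def2-SVP. Taking the unsubstituted diene, at the transition state of the hydrogen member, C3-C2 and C7-O5 are about equally far along. With the group on C3 in place, C7-O5 and C3-C2 are about equally far along at the transition state of the methyl member. As for the position along the path, the transition state is central in both members. Set side by side, the two members are about the same in the mean share of their change in bond order that the two forming bonds have made, the share of its change in bond order that C3-C2 has made, the share of its change in bond order that C7-O5 has made and the synchronicity, all at the transition state.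

Now for the end of the step, where the ring is closed: the reaction energy in electronic energy between the separate, relaxed molecules of the two sides at ωB97M-V/def2-TZVP//B3LYP-D3(BJ)/def2-SVP in the gas phase for the methyl member, -24.7 kcal/mol, is higher than that for the hydrogen member, -26.5 kcal/mol.

One further look at the barriers, this time with the method used for the geometries. The hydrogen member has a barrier of 19.8 kcal/mol in electronic energy above the separated molecules at B3LYP-D3(BJ)/def2-SVP in the gas phase for the hydrogen member. The methyl member has a barrier of 20.8 kcal/mol in electronic energy above the separated molecules at B3LYP-D3(BJ)/def2-SVP in the gas phase for the methyl member.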